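`CC(C)/[CH:9]=[S+:8]/[O-:3].C[C:7](c1ncco1)=[CH2:2]`

We start at the board with the ring of the reacting atoms at the saddle point, five of them, C9, S8, O3, C7 and C2, and we write the whole step out beneath it: `CC(C)/[CH:9]=[S+:8]/[O-:3].C[C:7](c1ncco1)=[CH2:2]>>CC(C)[C@H:9]1[S:8][O:3][C@:7](C)(c2ncco2)[CH2:2]1`.

As drawn, from left to right, this step is a 1,3-dipolar cycloaddition of a sulfine (a thiocarbonyl oxide) to an alkene.

Let us read the left side slowly. In `CC(C)/[CH:9]=[S+:8]/[O-:3]`, C9 carries an isopropyl group and a double bond to S8, S8 bears the positive charge, and O3 bears the negative charge. In `[CH2:2]=[C:7](C)c1ncco1`, C7 carries a methyl group and the oxazole ring, and a double bond joins it to the methylene end, C2. Now the right side, `CC(C)[C@@H:9]1[CH2:2][C@@:7](C)(c2ncco2)[O:3][S:8]1`. Two bonds form, C9-C2 and O3-C7. C9-S8 drops to a single bond, and C2-C7 drops to a single bond. The saddle point that we are studying is endo. Endo and exo go by the alkene's methyl group here, and not by its aryl group.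

The saddle point and the minima on both sides are optimised at B3LYP-D3(BJ)/def2-SVP, and every other level on our board is a single point on those geometries. So we have three questions to write down. How high is the barrier at the geometry's own level? What do we get when the dispersion term is struck out and the basis set stays? What do we get when the dispersion term stays and the basis set changes?

We begin with the first question, and we note that what follows is electronic energy at B3LYP-D3(BJ)/def2-SVP in the gas phase wherever nothing else is named, with each barrier counted from the separated molecules. The calculation places this saddle point at a 3.6 kcal/mol barrier in electronic energy above the separated molecules at B3LYP-D3(BJ)/def2-SVP in the gas phase. For the step as a whole, we write a reaction energy of -42.6 kcal/mol in electronic energy between the separate, relaxed molecules of the two sides at B3LYP-D3(BJ)/def2-SVP in the gas phase.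

Now we take the second question, and we leave the basis set alone. The saddle point here carries a 13.7 kcal/mol barrier in electronic energy above the separated molecules at B3LYP/def2-SVP//B3LYP-D3(BJ)/def2-SVP in the gas phase. The step as a whole comes to a reaction energy of -33.2 kcal/mol in electronic energy between the separate, relaxed molecules of the two sides at B3LYP/def2-SVP//B3LYP-D3(BJ)/def2-SVP in the gas phase. We can put the dispersion term on the board as a line of its own: at B3LYP-D3(BJ)/def2-SVP, in electronic energy, the D3(BJ) dispersion term lowers the barrier, counted from the separated molecules, by 10.1 kcal/mol.

On to the third question, with the dispersion term back in place and the basis set changed. For the saddle point we now write a 4.6 kcal/mol barrier in electronic energy above the separated molecules at B3LYP-D3(BJ)/6-31G(d)//B3LYP-D3(BJ)/def2-SVP in the gas phase. For the step as a whole we have a reaction energy of -41.2 kcal/mol in electronic energy between the separate, relaxed molecules of the two sides at B3LYP-D3(BJ)/6-31G(d)//B3LYP-D3(BJ)/def2-SVP in the gas phase. Set against B3LYP-D3(BJ)/def2-SVP, B3LYP-D3(BJ)/6-31G(d)//B3LYP-D3(BJ)/def2-SVP moves the barrier, counted from the separated molecules, by 0.9 kcal/mol, which counts as about the same, both in electronic energy in the gas phase. Outside that comparison, ωB97M-V/def2-TZVP, which benchmarks usually find more accurate, gives this step a barrier of 15.5 kcal/mol and a reaction energy of -35.8 kcal/mol on the same geometries.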